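`CC(=O)O/[CH:4]=[CH:2]/[CH:3]=[CH2:5].C[C:8](c1ccco1)=[S:6]>>CC(=O)O[C@@H:4]1[CH:2]=[CH:3][CH2:5][C@:8](C)(c2ccco2)[S:6]1`

`CO/[CH:4]=[CH:2]/[CH:3]=[CH2:5].C[C:8](c1ccco1)=[S:6]>>CO[C@@H:4]1[CH:2]=[CH:3][CH2:5][C@:8](C)(c2ccco2)[S:6]1`

The two reactions drawn here belong to one class: read from left to right, each is a hetero-Diels-Alder reaction of a diene with a thiocarbonyl compound.

Both the acetoxy member and the methoxy member start from one and the same thioketone, and in both a four-carbon diene chain takes it up. In the thioketone, C8 is double-bonded to S6 and also carries a methyl group and a furan ring, joined through the ring carbon next to the furan oxygen. The diene chain runs C4, C2, C3, C5, with double bonds at C4-C2 and C5-C3 and a single bond at C3-C2; C5 is a bare methylene end.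

Two bonds form in each reaction: C5-C8 and C4-S6. Each joins one end of the diene chain to one atom of the thioketone's double bond. Nothing comes off either molecule. C8-S6 drops to a single bond, C4-C2 drops to a single bond, C5-C3 drops to a single bond, and C3-C2 rises to a double bond.

The one change between the two members sits on C4: the acetoxy member has an acetoxy group there, the methoxy member a methoxy group. In each case an oxygen atom is bonded straight to C4, an atom that gains a new bond, the one to sulfur. Beyond that oxygen stands an acetyl unit in the acetoxy member and a methyl group in the methoxy member.

Each product is a six-membered ring of five carbons and one sulfur, with S6 between C4 and C8 and a double bond at C3-C2. C4 keeps its oxygen group and a hydrogen, C8 keeps its methyl group and furan ring, and C5 is now a ring methylene.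

No lower barrier is named where the two lie within 1.0 kcal/mol; the two barriers have the same kind of zero: the separated molecules; one set of geometries, from B3LYP-D3(BJ)/def2-SVP, serves both levels; the barriers are given in electronic energy, in the gas phase.

At B3LYP-D3(BJ)/def2-SVP, the acetoxy member has a barrier of 7.9 kcal/mol and the methoxy member one of 7.2 kcal/mol; with 0.7 kcal/mol between the two, the barriers are too close to call.

The barriers at B3LYP-D3(BJ)/def2-TZVP are 11.5 kcal/mol for the acetoxy member and 10.4 kcal/mol for the methoxy member; between the two lies a gap of 1.1 kcal/mol, the methoxy member being the lower.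

Between B3LYP-D3(BJ)/def2-SVP and B3LYP-D3(BJ)/def2-TZVP the two barriers move by +3.6 kcal/mol (the acetoxy member) and +3.2 kcal/mol (the methoxy member); the gap between the two, counted as the methoxy member's barrier less the acetoxy member's, changes from -0.7 kcal/mol to -1.1 kcal/mol, by 0.4 kcal/mol.

Over 80 counted pairs, made of 107 reactions of this class, a barrier's move has a median size of 3.5 kcal/mol, a gap's move one of 0.2 kcal/mol, and eight of ten gaps move by no more than 0.5 kcal/mol; of the 57 pairs with a called gap at B3LYP-D3(BJ)/def2-SVP the order is the same at B3LYP-D3(BJ)/def2-TZVP for 56, the other way round for none and too close to call for 1; the class's count takes in this pair too.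

If a further pair of this class is in question, take the gap at B3LYP-D3(BJ)/def2-SVP as the estimate of the gap at B3LYP-D3(BJ)/def2-TZVP, usually to within 0.5 kcal/mol; a barrier by itself moves by 3.5 kcal/mol in the median, at least twice as far as a gap (0.2 kcal/mol); these numbers are on the change of level alone, not on how true either level is.

For this pair the gap's move is 0.4 kcal/mol: within the 0.5 kcal/mol that covers eight cases of ten; the order of the two is too close to call at B3LYP-D3(BJ)/def2-SVP and called at B3LYP-D3(BJ)/def2-TZVP, with the methoxy member the lower.

How often such an estimate holds was counted on some computed cases of the class; for further cases it may hold less often.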